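Bonds to make and break in `CS/[CH:6]=[CH:4]/[C:5](C)=[CH2:2].N#C[C:8]#[CH:9]>>CS[C@@H:6]1[CH:4]=[C:5](C)[CH2:2][CH:9]=[C:8]1C#N`: C2-C9 and C6-C8 are the two that form. The step drawn here, read from left to right, is a Diels-Alder reaction with an alkyne as the dienophile.

Left side, two molecules. One is an open-chain diene, its carbon chain running C2, C5, C4, C6, with double bonds at C2-C5 and C4-C6 and a single bond at C5-C4 between them. The other is a terminal alkyne with its triple bond at C9-C8. Right side, one molecule: a ring of six carbons, in the order C6, C4, C5, C2, C9, C8.

Now the bonds that are gone. C2-C5 drops to a single bond, and C4-C6 drops to a single bond. C9-C8 loses one of its two pi bonds and stands as a ring double bond. C5-C4 rises to a double bond.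

Substituents, as drawn: C2 is a methylene end, and C5 carries a methyl group. C6 carries a methylthio group and one hydrogen, and it is a stereocentre in the product, drawn with one configuration. C8 carries the cyano group, and C9 carries one hydrogen. The methylthio and cyano groups end up on neighbouring ring carbons, joined through C6-C8.

Reaction energies are differences between the separate, relaxed molecules of the two sides; the comparison is of electronic energies in the gas phase; one set of geometries, optimised at B3LYP-D3(BJ)/def2-SVP, serves both levels. This step's reaction energy is -69.1 kcal/mol at B3LYP-D3(BJ)/def2-SVP and -61.8 kcal/mol at B3LYP-D3(BJ)/def2-TZVP; that is a shift of +7.3 kcal/mol. Within the class, over 121 counted steps, the same change of level shifts the reaction energy by +5.7 kcal/mol in the median, by +4.9 kcal/mol to +8.3 kcal/mol in eight of ten; this step, one of those counted, lies inside that span. Given a further step of the class, add 5.7 kcal/mol to the value at B3LYP-D3(BJ)/def2-SVP, and the result estimates that step's reaction energy at B3LYP-D3(BJ)/def2-TZVP, with a margin of 2.6 kcal/mol (how far that span reaches from its median); what the margin covers is the shift's spread among the counted steps, not the error of either level. On this step: -69.1 kcal/mol plus 5.7 kcal/mol gives -63.4 kcal/mol, where B3LYP-D3(BJ)/def2-TZVP gives -61.8 kcal/mol, 1.6 kcal/mol away, inside the margin.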